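`C/[CH:7]=[CH:2]/[CH:8]=[CH:9]/Cl.COC(=O)[CH:4]=[CH2:5]`

Let us draw the ring in which the bonds change: C7, C2, C8, C9, C5 and C4, six reacting atoms that close up at the saddle point. Four of them come from the diene `C/[CH:7]=[CH:2]/[CH:8]=[CH:9]/Cl`, which carries a methyl group on C7 and a chlorine on C9. The other two, C4 and C5, are the alkene carbons of the acrylate `COC(=O)[CH:4]=[CH2:5]`, with the ester group on C4 and a methylene end at C5. Reading off the product `COC(=O)[C@@H:4]1[C@H:7](C)[CH:2]=[CH:8][C@H:9](Cl)[CH2:5]1`, two bonds form, C7-C4 and C9-C5. C7-C2 drops to a single bond, C8-C9 drops to a single bond, and C4-C5 drops to a single bond. C2-C8 rises to a double bond. The diene is s-cis at the saddle point and the approach is endo.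

Now we need an energy, and with it a convention. For our whiteboard, what follows is electronic energy at B3LYP-D3(BJ)/def2-SVP in the gas phase wherever nothing else is named, with each barrier counted from the separated molecules. The geometries come from that level; every other level is a single point on them.

How high is the climb at the geometry's own level? We write down a 9.4 kcal/mol barrier in electronic energy above the separated molecules at B3LYP-D3(BJ)/def2-SVP in the gas phase. On the product side of the board stands a -44.1 kcal/mol reaction energy in electronic energy between the separate, relaxed molecules of the two sides at B3LYP-D3(BJ)/def2-SVP in the gas phase.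

What is left when the dispersion term is taken out of this level? Then the calculation returns a 21.2 kcal/mol barrier in electronic energy above the separated molecules at B3LYP/def2-SVP//B3LYP-D3(BJ)/def2-SVP in the gas phase. Beside it we note a -32.4 kcal/mol reaction energy in electronic energy between the separate, relaxed molecules of the two sides at B3LYP/def2-SVP//B3LYP-D3(BJ)/def2-SVP in the gas phase. As for the term itself, at B3LYP-D3(BJ)/def2-SVP, in electronic energy, the D3(BJ) dispersion term lowers the barrier, counted from the separated molecules, by 11.8 kcal/mol.

And what does the third level make of the same step? Here we find a 12.3 kcal/mol barrier in electronic energy above the separated molecules at M06-2X/6-31G(d)//B3LYP-D3(BJ)/def2-SVP in the gas phase. Its companion is a -48.6 kcal/mol reaction energy in electronic energy between the separate, relaxed molecules of the two sides at M06-2X/6-31G(d)//B3LYP-D3(BJ)/def2-SVP in the gas phase. Set against the geometry's own level, in electronic energy in the gas phase, the change from B3LYP-D3(BJ)/def2-SVP to M06-2X/6-31G(d)//B3LYP-D3(BJ)/def2-SVP raises the barrier, counted from the separated molecules, by 2.9 kcal/mol.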